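`C[S@:3](=[O:6])[S:2][CH2:4]c1ccc(F)cc1`

Read from the drawing alone, the reacting atoms carry a methyl group at S3, which is also double-bonded to O6, and a para-fluorophenyl group at C4, the carbon that S2 links to S3: `C[S@:3](=[O:6])[S:2][CH2:4]c1ccc(F)cc1>>C[S:3][OH:6].Fc1ccc([CH:4]=[S:2])cc1`.

The step drawn here, read from left to right, is a syn elimination of a thiosulfinate over five centres, giving a thiocarbonyl compound and a sulfenic acid.

On the left stands a single molecule, `C[S@:3](=[O:6])[S:2][CH2:4]c1ccc(F)cc1`, in which S2 and S3 are adjacent sulfur atoms. Of these, S3 alone carries oxygen, and the drawing marks it as a stereocentre. C4 is a benzylic methylene carbon, and H4 is one of its two hydrogens. On the right stand two molecules. One is the sulfenic acid `C[S:3][OH:6]`, made up of the methyl group, S3, O6 and H4. The other is the thiocarbonyl compound `Fc1ccc([CH:4]=[S:2])cc1`, which contains C4, S2 and the fluorinated ring. Between the two sides, H4-O6 forms as a new bond, H4-C4 breaks and S2-S3 breaks. C4-S2 rises to a double bond, and S3-O6 drops to a single bond. H4 therefore ends on the oxygen atom, and the sulfur atom S2 ends on the carbon side of the split. On the right, C4 is drawn with one hydrogen, and S3 bears two neighbours and has lost its stereochemical mark.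

Both reaction energies are taken between the separate, relaxed molecules of the two sides, the reactant side's energy being taken off the product side's; the level is B3LYP-D3(BJ)/def2-SVP in the gas phase, for geometries and harmonic frequencies too; the class is one in which one molecule becomes two; free energies are for ideal gases at 298.15 K, each species at 1 atm. A correction of -14.3 kcal/mol leads from this step's reaction energy of 12.2 kcal/mol in electronic energy to -2.1 kcal/mol in free energy. The entropy term alone comes to -12.7 kcal/mol: two molecules move and turn freely where one did, and what was vibration is now free motion; zero-point energy and thermal enthalpy make up the other -1.6 kcal/mol of the correction. Over 8,144 computed steps of every class in which one molecule becomes two (up to 24 non-hydrogen atoms), the median correction is -15.1 kcal/mol, four in five from -17.1 kcal/mol to -13.3 kcal/mol; a step of an unknown class can go by this: take 15.1 kcal/mol off its electronic reaction energy, give or take 2.0 kcal/mol. The margin is too narrow for some kinds of splitting, though, which take off about 18 kcal/mol. Within the class, over 83 counted steps, the correction has its median at -14.2 kcal/mol; -15.4 kcal/mol to -13.5 kcal/mol holds four of five; this step's own correction lies inside that range. The class's rule gives a further step's reaction energy in free energy as its electronic reaction energy less 14.2 kcal/mol, give or take 1.2 kcal/mol, as far as that range reaches from the median; what the margin covers is the correction's spread, not the error of a reaction energy. On this step, by the count of molecules alone, 12.2 kcal/mol less 15.1 kcal/mol gives -2.9 kcal/mol, 0.8 kcal/mol from the computed -2.1 kcal/mol: inside the count's margin of 2.0 kcal/mol. By the class's median, 12.2 kcal/mol less 14.2 kcal/mol, the estimate for this step is -2.0 kcal/mol: a gap of 0.1 kcal/mol to the computed -2.1 kcal/mol, inside the class's margin of 1.2 kcal/mol; on this step the class's rule is the closer of the two. Oxidised sulfur needs a larger basis than def2-SVP. B3LYP-D3(BJ)/def2-SVP puts this step's electronic reaction energy too low: on the same geometries ωB97M-V/def2-TZVP gives +18.4 kcal/mol. In free energy that makes +4.1 kcal/mol, which is uphill, not downhill.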